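`[Cu:4]<-1([B:5]2OC(C)(C(C)(O2)C)C)(<-[CH2:3]=[CH:2]1Cc1ccc(OC(=O)/C=C/c2ccc(cc2)Cl)c(c1)OC)<-[P:1](C)(C)C`

Our organic partner is an allyl arene, and its end alkene, C2-C3, sits side-on on Cu4. A methylene links C2 to an aromatic ring that carries a methoxy group and a chlorocinnamate ester. We put the whole step on the board: `[Cu:4]<-1([B:5]2OC(C)(C(C)(O2)C)C)(<-[CH2:3]=[CH:2]1Cc1ccc(OC(=O)/C=C/c2ccc(cc2)Cl)c(c1)OC)<-[P:1](C)(C)C>>[Cu:4](<-[P:1](C)(C)C)[C@H:2]([CH2:3][B:5]1OC(C(O1)(C)C)(C)C)Cc1cc(c(OC(=O)/C=C/c2ccc(cc2)Cl)cc1)OC`

What happens here is the shift of a boryl group from copper to the end carbon of a bound alkene. Reading the start, we find a pinacol boronate ring attached to Cu4 through B5, and the alkene held by C2 and C3 together. The ligands of Cu4 at the start include trimethylphosphine. By the drawing, C3-B5 forms, and Cu4-B5 and Cu4-C3 break. At the end of the step, Cu4 keeps its phosphine through P1 and sits on C2, which also bears a hydrogen, the methylene and C3, while the boronate ring now hangs from C3. The drawing set the direction of addition, the calculation did not find it, and the direction with Cu4 on C3 is not part of this account. No other reactive group of the molecule was tested. We now turn from the drawing to the calculation behind it. A neural network potential named OrbMol v2 yielded energies and structures; OrbMol v2 was fitted to ωB97M-V/def2-TZVPD, and a small network taught at that level on like steps corrected energies and geometries alike. The complex was taken as a singlet throughout.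

The drawing leaves several things open, and we write them down as questions. How far does Cu4 let go of B5 and C3 on the way up? What happens to the link C2-C3 as the alkene is used up? Do Cu4-C2 and Cu4-P1 move along with the boron? How long is the new link at the end? And what does the whole shift cost in energy?

We take the copper contacts on the moving end of the alkene. In the starting form Cu4-B5 is 2.04 Å, at the top of the barrier 2.09 Å. In the starting form Cu4-C3 is 2.07 Å, at the top of the barrier 2.02 Å, in the final form 3.01 Å. Next we pencil in the carbon frame and the remaining copper contacts. In the starting form C2-C3 is 1.37 Å, at the top of the barrier 1.49 Å, in the final form 1.56 Å. Cu4-C2 is 2.00 Å at the top of the barrier, against 2.14 Å in the starting form and 1.98 Å in the final form. Cu4-P1 goes from 2.26 Å through 2.17 Å at the top of the barrier to 2.22 Å. In the final form C3-B5 reads 1.55 Å. No length is given for C3-B5 in the transition structure, where the method is less certain.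

That leaves the energy column on our board. Counting starts at the first minimum, in gas-phase electronic energy. We face a climb of 13.8 kcal/mol to the saddle point. One starting conformer lies behind the barrier. The end lies 17.8 kcal/mol below the start. The column also carries a return barrier of 31.6 kcal/mol, and we underline it. The remaining steps of the cycle were not computed.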